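Student: Which bonds change in this ring closure, and what should I allow for on its barrier when I pass from one kind of calculation to another?

Tutor: Take the reaction as drawn: `C/[CH:4]=[C:5](/[C:9](=[OH+])[CH:3]=[CH2:6])[O:2]C>>C[C@@H:4]1[CH2:6][CH+:3][C:9](O)=[C:5]1[O:2]C`. As drawn, from left to right, this step is a Nazarov cyclisation.

Begin with the groups at and next to the reacting atoms. In the middle of the reactant stands C9, a carbonyl carbon whose oxygen carries a proton, and the positive charge is drawn on that oxygen. C9 has two arms. On one side lies C3, bearing one hydrogen and doubly bonded to C6, a terminal methylene with nothing on it but its two hydrogens. On the other side lies C5, bearing a methoxy group through O2 and doubly bonded to C4, and C4 bears one hydrogen and a methyl group. The reactant thus holds two carbon-carbon double bonds, one in each arm, and the chain C4, C5, C9, C3, C6 has C4 and C6 at its two ends, with no bond between them.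

Now the changes between these labelled atoms. C6-C4 forms, joining the two ends of the chain, and this is the one new bond of the step; nothing breaks. C6-C3 drops to a single bond, and C5-C4 drops to a single bond.

What is new in the product is a five-membered carbon ring. Its C4 is a stereocentre, C6 is a ring methylene, C3 carries the positive charge as drawn, and C9 bears a hydroxyl group and a double bond to C5.

Geometries from B3LYP-D3(BJ)/def2-SVP; on them electronic energies in the gas phase, barriers from the reactant at its lowest located minimum. From M06-2X/def2-TZVP to ωB97M-V/def2-TZVP this step's barrier goes from 17.8 kcal/mol to 17.4 kcal/mol: by -0.4 kcal/mol. Of its class 133 steps are computed alike: for them that move has a median of -0.7 kcal/mol, and eight of ten lie between -1.4 kcal/mol and -0.2 kcal/mol: this step lies inside that span. What to allow for on a next step of this class computed alike: 0.7 kcal/mol around the barrier at M06-2X/def2-TZVP with the class's median added, as in eight of ten or more of these steps. For this step too the sum came within the allowance: 17.1 kcal/mol, 0.3 kcal/mol from its barrier at ωB97M-V/def2-TZVP; with nothing added the two barriers lie 0.4 kcal/mol apart; this step is itself among the 133 steps counted.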